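Let us put on the board what the forecaster could see, and what was hidden from it. It had the open chain `C/[N:6]=[C:3](\O)[CH:9]=[C:7](C)C`, the ring `C[N:6]1[C:7](C)(C)[CH:9]=[C:3]1O`, the list of bonds that change, and the method to be used. It had no energy, no distance, no bond order.

We read the structures ourselves. N6 carries a methyl group and is doubly bonded to C3. C3 bears the hydroxyl group and is singly bonded to C9. C9 is doubly bonded to C7, and C7 holds two methyl groups. In the product N6 is joined to C7, so a ring of four atoms closes, made of N6, C3, C9 and C7. C7-N6 forms. C7-C9 drops to a single bond, C3-C9 rises to a double bond, and C3-N6 drops to a single bond. Nothing is cleaved outright.

Now the reasoning from the structures alone. The forecaster pictured a four-electron electrocyclic closure, the nitrogen analogue of a diene closing to a small ring. It reasoned that the open chain would give up its conjugation for a tight ring with only one double bond, so the step should cost energy. The forecaster thought that the hydroxyl group and the nitrogen lone pair would add to the conjugation that is given up on closure, which should push the barrier up, but it was mistaken about that lone pair, which in the open chain lies in the plane of the imine, outside the π system. The forecaster argued that the two methyl groups on C7 would get in the way of the new bond, though it thought that they might also help the closure a little. It expected some further contact between the methyl group on N6 and those on C7. The forecaster concluded that the barrier should lie somewhat above that of the plain hydrocarbon case. For the position, the forecaster reasoned that an energy-costing step to such a product should have a transition state that looks like the product, with the ring already drawn in and the chain twisted. For the new bond it expected a distance a bit below the corresponding carbon-carbon case, because it held that nitrogen is the smaller atom.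

Then we turn to the saddle point that the calculation locates, where the reacting atoms form the ring of four. It has a single imaginary frequency of 376i cm-1, and the path has a single stage. For the new bond the calculation gives a C7-N6 distance of 2.07 Å at the transition state, and on the far side a C7-N6 distance of 1.52 Å at the product end of the path.

How far along are the bonds there? A word on definitions: the charges are IAO charges and the bond orders are of Wiberg's kind, in the IAO basis, at B3LYP-D3(BJ)/def2-SVP. At the saddle point we find C7-N6 with a bond order of 0.47 at the transition state, and C7-N6 has covered 47% of the way to its product bond order. Around the rest of the ring the calculation gives C7-C9 with a bond order of 1.25, C3-C9 with a bond order of 1.39 and C3-N6 with a bond order of 1.39. For the charges at the two ends of the new bond, the calculation gives C7 with a charge of 0.09 e at the reactant end of the path and N6 with a charge of -0.34 e. At the top it gives C7 with a charge of 0.21 e at the transition state and N6 with a charge of -0.33 e.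

Now we need the energies, and the convention for them: what follows is electronic energy at ωB97M-V/def2-TZVP on geometries from B3LYP-D3(BJ)/def2-SVP in the gas phase wherever nothing else is named, with each barrier counted from the minimum at the reactant end of the path. For the height of the climb, the same saddle point gives a barrier in electronic energy above the minimum at the reactant end of the path in the gas phase of 46.5 kcal/mol at B3LYP-D3(BJ)/def2-SVP, 47.9 kcal/mol at M06-2X/def2-TZVP and 46.1 kcal/mol at ωB97M-V/def2-TZVP. Across the whole step the calculation gives a reaction energy of 19.5 kcal/mol in electronic energy between the minima at the two ends of the path at ωB97M-V/def2-TZVP//B3LYP-D3(BJ)/def2-SVP in the gas phase.

That leaves the three guesses, one at a time. On the distance: the blind forecast of 2.05 Å for C7-N6 at the transition state came out 0.02 Å too short, which counts as a hit. On where the saddle point lies along the path: the blind forecast that the transition state would be late does not hold: the transition state is central. On the height: the blind forecast of 42.0 kcal/mol for the barrier in electronic energy above the minimum at the reactant end of the path at ωB97M-V/def2-TZVP//B3LYP-D3(BJ)/def2-SVP in the gas phase came out 4.1 kcal/mol too low.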